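How do I think through this step between the substrate and the phenoxide?

At the transition state, how much is there of the bond that forms, and how much remains of the bond that breaks? Begin with the drawing, because everything else grows out of it: `[c:8]1([Cl:2])c(ccc2c1cns2)NCc1ncc(s1)Cl.c1c[c:6](ccc1)[O-:3]>>c1cc2sncc2[c:8]([O:3][c:6]2ccccc2)c1NCc1ncc(s1)Cl.[Cl-:2]`.

What happens here is an attack of an anionic nucleophile on a halogen-bearing aromatic carbon.

Now read the structures. C8-O3 forms and C8-Cl2 breaks, and Cl2 comes away as chloride. In the phenoxide, O3 carries the negative charge and is bonded to C6 of a benzene ring. The six-membered carbon ring of the substrate is fused to a five-membered ring with sulfur and nitrogen. On one side of C8 stands the carbon that bears the amine nitrogen; on the other stands a carbon shared by both fused rings. A second chlorine sits on a separate five-membered ring, and the drawing leaves it in place.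

That gives us some definite questions. At the saddle point, how long are the two bonds at C8? How much bond order does each carry? Which partner gives electrons? And what is the barrier?

Take the lengths. The saddle point shows 1.81 Å for C8-O3 and 1.80 Å for C8-Cl2 at the saddle point. Beside these stand C8-Cl2 at 1.73 Å at the reactant end and C8-O3 at 1.38 Å in the path's last minimum.

Next comes the bonding in that same structure. In what follows, GFN2-xTB yielded charges and Wiberg bond orders. The computed structure has a bond order of 0.48 for C8-O3 in the transition state and a bond order of 0.89 for C8-Cl2. O3 is bonded to C6 on both sides of the drawing, and the saddle point has a bond order of 1.19 for C6-O3.

Now the electrons. The phenoxide has given up charge at the saddle point, and the substrate has taken up charge at the saddle point.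

That leaves the energy, so we need to know where the figures come from. The neural network potential OrbMol v2 provided geometries and energies. For the energies, gas-phase electronic energy is meant, counted from the two partners' complex, unless noted. The calculation puts this step at a barrier that comes to 21.2 kcal/mol. For the step as a whole, it has a reaction energy of -21.1 kcal/mol between the minima at either end, with the products together as one complex. The path was followed from a single initial conformer. The potential stands in for ωB97M-V/def2-TZVPD. The energy of the saddle point was lowered by three tenths of a kcal/mol, to match DFT on related steps.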